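`O=c1o[cH:1][cH:2][cH:5][cH:6]1.C/[CH:9]=[CH:3]/[N+](=O)[O-]>>C[C@H:9]1[C@H:1]2OC(=O)[C@H:6]([CH:5]=[CH:2]2)[C@@H:3]1[N+](=O)[O-]`

`O=c1o[cH:1][cH:2][cH:5][cH:6]1.C/[CH:3]=[CH:9]/C>>C[C@@H:3]1[C@H:6]2C(=O)O[C@H:1]([CH:2]=[CH:5]2)[C@H:9]1C`

Read from left to right, both reactions drawn here are of one class: each is a Diels-Alder reaction of a 2-pyrone with an alkene.

Both reactions start from one and the same pyrone, a six-membered ring that holds a ring oxygen with a carbonyl carbon beside it. Around that ring, C1 stands next to the ring oxygen, C6 next to the carbonyl carbon, and C2 and C5 lie between them, with double bonds drawn at C2-C1 and C6-C5. The partner in each case is an open-chain alkene with its double bond at C3-C9, and C9 bears a methyl group in both. Each reaction makes the same two new bonds: C6-C3 forms and C1-C9 forms. C3-C9, C2-C1 and C6-C5 each drop to a single bond, and C5-C2 rises to a double bond. No pair of atoms is disconnected. The one group that is changed sits on C3: the nitro member carries a nitro group there, the methyl member a methyl group. C3 is itself a reacting atom, one that gains the bond to C6. In each product, C1 and C6 are the bridgeheads of a bicyclic lactone, linked by three two-atom bridges: C2 with C5, the ring oxygen with the carbonyl carbon, and C9 with C3.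

Both members' barriers are counted from the separated molecules; two barriers that lie 1.0 kcal/mol or less apart count as too close to call; the barriers are told in electronic energy, all of them at B3LYP-D3(BJ)/def2-SVP; both media are asked on one set of geometries, optimised in the gas phase. The barriers in the gas phase are 14.2 kcal/mol for the nitro member and 17.9 kcal/mol for the methyl member; the nitro member's is the lower by 3.7 kcal/mol. In a conductor-like polarizable continuum model of toluene, the nitro member has a barrier of 15.0 kcal/mol and the methyl member one of 18.0 kcal/mol: the two lie 3.0 kcal/mol apart, and the nitro member has the lower barrier. The nitro member's barrier moves by +0.8 kcal/mol from the gas phase to the conductor-like model of toluene, the methyl member's by +0.1 kcal/mol; the gap, the methyl member's barrier less the nitro member's, goes from +3.7 kcal/mol to +3.0 kcal/mol: a move of 0.7 kcal/mol. Across 178 counted pairs of 125 reactions in this class, a barrier's move has a median size of 0.3 kcal/mol, a gap's move one of 0.3 kcal/mol, and eight of ten gaps move by no more than 0.6 kcal/mol; of the 128 pairs whose gap is called in the gas phase, the order is kept in the conductor-like model of toluene by 120, turned round by none and too close to call for 8; this pair is one of those counted. If a further pair of this class is in question, the gap in the conductor-like model of toluene is estimated as the gap in the gas phase, plus or minus 0.6 kcal/mol in eight cases of ten; the barriers themselves move no further in this class: 0.3 kcal/mol in the median against 0.3 kcal/mol; how true the continuum model is lies outside these numbers. Worked on this pair: a move of 0.7 kcal/mol, beyond the 0.6 kcal/mol that eight of ten keep; the nitro member has the lower barrier in the gas phase and in the conductor-like model of toluene alike: the order holds.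

How often such an estimate holds was counted on some computed cases of the class; for further cases it may hold less often.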